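In `C[N+:3]([B-:8](F)(F)[CH2:1][C:7](c1cccc(F)c1)=[CH2:9])=[CH2:4]>>C[N:3]([B:8](F)F)[CH2:4][CH2:9][C:7](c1cccc(F)c1)=[CH2:1]`, the bond C9-C4 forms and the bond C1-B8 breaks. As drawn, from left to right, this step is a transfer of the allyl group from boron to the imine carbon within the adduct of an allylborane with an imine, over a ring of six, giving an aminoborane. The reactant `[CH2:9]=[C:7]([CH2:1][B-:8](F)(F)[N+:3](=[CH2:4])C)c1cccc(F)c1` carries a formal positive charge on N3 and a formal negative charge on B8, and these two atoms are bonded to each other. B8 has four neighbours: N3, two fluorines and the methylene carbon C1. N3 bears a methyl group and is joined by a double bond to C4, the imine carbon, which is a methylene end. C1 is bonded to C7, and C7 bears a phenyl ring with a fluorine in the meta position. C7 is also joined by a double bond to C9, a second methylene end. The three carbons C1, C7 and C9 make up the allyl group that is transferred. C7-C1 rises to a double bond, while C9-C7 and N3-C4 each drop to a single bond. The ring of the reacting atoms at the saddle point is a chair. New in the product `[CH2:1]=[C:7]([CH2:9][CH2:4][N:3](C)[B:8](F)F)c1cccc(F)c1` are the link of two methylene carbons, C4 and C9, between N3 and C7, and the terminal methylene C1 on C7. B8 now bears two fluorines and N3, with no carbon neighbour, and N3 and B8 carry no formal charge. Counted from the reactant at its lowest located minimum: electronic energies, gas phase, geometries from B3LYP-D3(BJ)/def2-SVP throughout. +0.3 kcal/mol: by so much this step's barrier moves from B3LYP/def2-SVP, 3.8 kcal/mol, to B3LYP-D3(BJ)/def2-SVP, 4.1 kcal/mol. Among the 192 steps of its class computed alike the median move is -1.5 kcal/mol; between -2.7 kcal/mol and -0.6 kcal/mol lie eight of ten: this step lies over the upper end of that span. To estimate the barrier at B3LYP-D3(BJ)/def2-SVP of a next step computed alike, take its barrier at B3LYP/def2-SVP, add the median of the class and keep 1.2 kcal/mol as allowance; eight of ten or more of the counted steps lay inside. Left as they are, this step's two barriers are 0.3 kcal/mol apart; the sum with the median is 2.3 kcal/mol, 1.8 kcal/mol the distance left: outside the allowance; for this one step adding the median widens the miss. This step belongs to the 192 steps counted.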